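I look at `C[OH:3]` and `NC(=O)[N:5]=[O:2]` and retell the forecaster's first thought. The forecaster pictured the alcohol adding across the nitroso group. I note what the drawings say. N5-O3 forms. O2-H3 forms. O3-H3 breaks. N5-O2 drops to a single bond. The product is `C[O:3][N:5](C(N)=O)[OH:2]`. The reacting atoms form a ring of four atoms at the transition state.

Now the reasoning toward the barrier. The forecaster reasoned that the carbamoyl group pulls electron density off N5. It thought the amino group would only partly offset that pull. Attack of O3 on N5 should therefore be comparatively easy. Against this, the forecaster argued that H3 would have to sit between two oxygens in a badly bent arrangement. It expected that to cost energy in so small a ring. The barrier was expected to reflect both effects.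

Next the lengths. The forecaster reasoned that N5-O3 should be partly formed at the transition state, since it expected attack on nitrogen to be the more advanced change. The forecaster thought O3-H3 would be stretched but not broken. It reasoned that O2 would become a good acceptor for H3 only once charge had shifted onto it. From bond forming and hydrogen transfer each at about their middle, the forecaster concluded that the transition state should be central.

I commit to that retelling and turn to the computed structure.

Bond orders (Wiberg, IAO basis) and IAO charges are ours, at B3LYP-D3(BJ)/def2-SVP on the geometries of the RGD1 data set. The saddle point and the energies are that set's own: electronic energies at B3LYP-D3/TZVP in the gas phase, each side as the set optimised it, each molecule on its own. The set assigned the saddle point to this reaction with a trained classifier, and it reports no path followed from it at a DFT level.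

I take the heavy-atom bond at the saddle point. The optimised geometry has N5-O3 measuring 1.67 Å at the transition state. On this distance, the forecast of 1.75 Å for N5-O3 came out 0.08 Å too long, which counts as a hit.

I go on to the bond between the alcohol oxygen and its hydrogen. I find O3-H3 measuring 1.17 Å. The forecast of 1.20 Å for O3-H3 came out 0.03 Å too long, which counts as a hit.

The other side of the hydrogen is the next thing to check: O2-H3 at the transition state, 1.32 Å, is longer than O3-H3, 1.17 Å.

How far has each bond come? In bond orders, N5-O3 stands at 73% of its change in bond order at the transition state, and O3-H3 stands at 45% of its change in bond order. For the new bond to hydrogen, O2-H3 stands at 43% of its change in bond order. The nitroso bond itself appears as N5-O2 with a bond order of 1.18. Over the set, the three forming and breaking bonds have made 54% of their change in bond order on average. As to where the saddle point stands, the blind forecast that the transition state would be central holds: this is a central transition state.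

Energies remain. The two sides differ by a reaction energy that comes to -3.1 kcal/mol. For the way back the data set has a reverse barrier of 41.1 kcal/mol above the product. The forward direction comes with a barrier of 38.0 kcal/mol above the separate reactants. For that height, the blind forecast of 30.0 kcal/mol for the barrier came out 8.0 kcal/mol too low.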